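`[cH:5]1[c:2]([c:7](c(NS(c2cc(ccc2F)F)(=O)=O)cc1Cl)[F:4])-[c:9]1[n:8]c(s[c:1]1-[c:3]1[cH:6]cnc(N)n1)C(C)(C)C`

I start at C2-C9, the bond that moves. `[cH:5]1[c:2]([c:7](c(NS(c2cc(ccc2F)F)(=O)=O)cc1Cl)[F:4])-[c:9]1[n:8]c(s[c:1]1-[c:3]1[cH:6]cnc(N)n1)C(C)(C)C` On one side of it I see a benzene ring. That ring carries a chlorine and a sulfonamide nitrogen, and the sulfonyl group leads on to a second benzene ring with two fluorines. On the other side I see a thiazole. Its sulfur and N8 flank the carbon that holds a tert-butyl group. Next to the axis, C1 bears an aryl ring, N8 is bare, C7 bears a fluorine and C5 bears a hydrogen. I read that aryl ring as an aminopyrimidine, attached through C3, with its amino group between the two ring nitrogens. The motion is the passage of two joined aromatic rings through one plane. I need energies and shapes from one consistent source. Coordinates and energies come from OrbMol v2 (a neural network potential). The drawing leaves me several questions. Which way round does the benzene ring pass the thiazole? How far does the twist run? How near do the atoms on each edge come? Does the axis stretch, or does an angle beside it open? Does the aminopyrimidine stay still? What does the passage cost, and do the two ends differ?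

I take the direction of passage first. At the transition state C7 faces N8 and C5 faces C1. At the saddle point the dihedral angle C7-C2-C9-C1 comes to 179°. At the transition state the twist about C2-C9 comes to 1°; it is about 60° in the form it leaves and about 45° in the form it reaches. Next I look along each edge. At the saddle point, where C7 meets N8, F4···N8 is down to 2.61 Å. Where C5 passes C1, the nearest approach is H5···C3 at 2.31 Å. Then I check the axis and its neighbouring angle. C2-C9 is 1.48 Å at all three points. The angle C7-C2-C9 goes from 120° through 123° at the saddle to 121°. I look across at the neighbour on the thiazole. The group joined through C1-C3 turns as well. Before I read any energy, I note where the numbers were trained. The potential mimics ωB97M-V/def2-TZVPD. I turn to the energies now. Barriers count from the starting form, as gas-phase electronic energy. The path crosses a saddle point 7.8 kcal/mol above the start. One initial conformer stands behind the barrier. End minus start is 0.9 kcal/mol, too little to call one the lower. The passage with C7 facing C1 was not computed.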